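`[CH3:5][OH:3].C[C@H](c1ccoc1)[CH:8]=[O:9]>>[CH2:5]=[O:3].C[C@H](c1ccoc1)[CH2:8][OH:9]`

`[CH3:5][OH:3].CC(C)O[C@@H](C)[CH:8]=[O:9]>>[CH2:5]=[O:3].CC(C)O[C@@H](C)[CH2:8][OH:9]`

Taken from left to right as drawn, the one reaction is an uncatalysed transfer of two hydrogens from an alcohol to a carbonyl group and so is the other.

In both reactions methanol stands on the left-hand side and formaldehyde on the right-hand side. In methanol, C5 bears H5 and O3 bears H3. The second molecule on the left-hand side is in each case an aldehyde, with C8 as its carbonyl carbon and O9 as its carbonyl oxygen; the second molecule on the right-hand side is the corresponding primary alcohol. The right-hand side has two bonds that the left-hand side lacks, H5-C8 and H3-O9. Two bonds of the left-hand side are gone, H5-C5 and O3-H3. C5-O3 rises to a double bond, and C8-O9 drops to a single bond.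

One group is changed: a 3-furyl ring in the 3-furyl member, an isopropoxy group in the isopropoxy member. On both sides of each reaction it is attached to the carbon next to C8, through a ring carbon in the 3-furyl member and through the ether oxygen in the isopropoxy member. A single carbon separates the group from C8, and that carbon and C8 separate it from O9.

Only the level changes; the reaction energies stay electronic and in the gas phase; reactants and products keep the structures optimised at B3LYP-D3(BJ)/def2-SVP, at whichever level their energy is computed; one definition serves both members: right-hand side less left-hand side, taken between the separate, relaxed molecules of the two sides; two reaction energies within 1.0 kcal/mol of each other are too close to call; otherwise the more negative one is named as the lower.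

At M06-2X/def2-TZVP, 3.9 kcal/mol is computed as the reaction energy of the 3-furyl member, 1.5 kcal/mol as that of the isopropoxy member: a difference of 2.4 kcal/mol, and the isopropoxy member lies lower.

Taken at ωB97M-V/def2-TZVP, the reaction energy is 4.0 kcal/mol in the 3-furyl member's case and 1.6 kcal/mol in the isopropoxy member's, so that the isopropoxy member lies 2.4 kcal/mol lower.

On paper, the isopropoxy member's reaction forwards and the 3-furyl member's backwards add up to an exchange, whose energy is the isopropoxy member's reaction energy less the 3-furyl member's.

Putting ωB97M-V/def2-TZVP in place of M06-2X/def2-TZVP shifts the 3-furyl member's reaction energy by +0.1 kcal/mol and the isopropoxy member's by +0.1 kcal/mol: the difference stays at -2.4 kcal/mol, the same to the tenth.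

For this class the count runs over 249 pairs, which draw on 225 reactions: by size, reaction energies shift by 0.2 kcal/mol in the median and differences change by 0.2 kcal/mol; eight in ten differences change by no more than 0.4 kcal/mol; a lower member is named at M06-2X/def2-TZVP in 154 pairs; at ωB97M-V/def2-TZVP that member stays lower in 150, gives way in none, and the call is too close in 4; this pair is part of that count.

If a further pair from the class is to be judged, carry the difference at M06-2X/def2-TZVP over unchanged; eight times out of ten the difference at ωB97M-V/def2-TZVP lies within 0.4 kcal/mol of that; of the 154 ranked pairs the ranking survives in 150; for a single reaction energy the median shift, 0.2 kcal/mol, is not above the 0.2 kcal/mol by which a difference changes; the accuracy of either level is not what these counts test.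

The rule holds exactly here: the difference is the same to the tenth at both settings; and the isopropoxy member keeps the lower reaction energy from M06-2X/def2-TZVP to ωB97M-V/def2-TZVP.

How often such an estimate holds was counted on some computed cases of the class; for further cases it may hold less often.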